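Let us put one member on the board, `CC[CH:6]=[N+:8]=[N-:3].CS[C:9]#[C:5]C>>CC[C@H:6]1[N:8]=[N:3][C:5](C)=[C:9]1SC`, and read what sits on the reacting atoms. In the diazo compound `CC[CH:6]=[N+:8]=[N-:3]`, C6 bears an ethyl group and one hydrogen, and its neighbour N8 leads on to the terminal nitrogen N3. In the alkyne `C[C:5]#[C:9]SC`, C5 bears a methyl group and C9 bears the methylthio group. We keep these labels for all four members. Two bonds form in each of them, C6-C9 and N3-C5, and C6-N8 drops to a single bond while C5-C9 drops to a double bond. The atoms C6, N8, N3, C5 and C9 end up in the ring of five atoms that we see in `CC[C@H]1N=NC(C)=C1SC`.

What varies is the group on C9 alone, and we have four alkynes to compare: the methylthio one above, the ethyl one `C[C:5]#[C:9]CC`, the hydroxymethyl one `C[C:5]#[C:9]CO` and the methoxymethyl one `C[C:5]#[C:9]COC`. We can sort them by the atom bonded to C9. The methylthio member puts a sulfur atom there. The other three put a methylene carbon there, and that carbon carries a methyl group, a hydroxyl group or a methoxy group respectively. Oxygen therefore sits one atom away from C9 in two of the members.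

What would one expect from these drawings? The forecaster reasoned that a diazo compound would act as an electron-rich dipole and that a poorer alkyne would react faster. It judged that ethyl would serve as the plain alkyl reference. The forecaster reasoned that the oxygen in hydroxymethyl and methoxymethyl would pull electron density out of the triple bond, and that both barriers would lie below the ethyl one. It thought that the free hydroxyl could turn its hydrogen toward the nitrogen end of the dipole, and it expected that this would put hydroxymethyl slightly below methoxymethyl. The forecaster expected that the sulfur lone pair would feed the triple bond and, mistakenly, that it would enrich C9, the carbon under attack by C6, though such donation in fact enriches the far carbon, C5. It argued that this supposed mismatch would give the methylthio member the highest barrier of the four.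

Before any energy goes on the board, we fix our terms: unless something else is named, an energy here is an electronic energy at ωB97M-V/def2-TZVP on geometries from B3LYP-D3(BJ)/def2-SVP in the gas phase and a barrier is counted from the separated molecules.

Now the barriers. The blind forecast that the barriers would rise in the order the hydroxymethyl member, the methoxymethyl member, the ethyl member and the methylthio member does not hold: in rising order of the barrier in electronic energy above the separated molecules at ωB97M-V/def2-TZVP//B3LYP-D3(BJ)/def2-SVP in the gas phase: the methylthio member, 13.2 kcal/mol; the hydroxymethyl member, 14.3 kcal/mol, and the methoxymethyl member, 14.3 kcal/mol, about the same; the ethyl member, 17.1 kcal/mol. Those four climbs leave us with a range of 3.9 kcal/mol between the lowest and the highest value of the barrier in electronic energy above the separated molecules at ωB97M-V/def2-TZVP//B3LYP-D3(BJ)/def2-SVP in the gas phase in the series.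

Let us look next at the saddle points themselves, with one convention agreed: by bond order is meant the Wiberg bond order in the IAO basis, at B3LYP-D3(BJ)/def2-SVP. Where on the path do they stand? The transition state is early in all four members. We can put figures on that for two of the members: the two forming bonds have made 26% of their change in bond order on average at the transition state of the ethyl member, and the two forming bonds have made 25% of their change in bond order on average at the transition state of the methylthio member. The remaining pair reads across too: the two forming bonds have made 25% of their change in bond order on average at the transition state of the hydroxymethyl member, and the two forming bonds have made 25% of their change in bond order on average at the transition state of the methoxymethyl member.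

How evenly do the two new bonds share the work? For the pair with a methylene carbon and an oxygen we write down a synchronicity of 0.89 at the transition state of the hydroxymethyl member and a synchronicity of 0.89 at the transition state of the methoxymethyl member. Beside them go a synchronicity of 0.87 at the transition state of the ethyl member and a synchronicity of 0.89 at the transition state of the methylthio member.

We turn now to the two ends of the path, the separate molecules and the finished ring. In rising order of the reaction energy in electronic energy between the separate, relaxed molecules of the two sides at ωB97M-V/def2-TZVP//B3LYP-D3(BJ)/def2-SVP in the gas phase: the methylthio member, -60.4 kcal/mol, and the methoxymethyl member, -60.1 kcal/mol, about the same; the hydroxymethyl member, -59.0 kcal/mol, and the ethyl member, -58.8 kcal/mol, about the same.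

Does the reaction energy go along with the barrier here?

Among the four members, in every pair that differs in both, the lower barrier in electronic energy above the separated molecules at ωB97M-V/def2-TZVP//B3LYP-D3(BJ)/def2-SVP in the gas phase goes with the lower reaction energy between the separate, relaxed molecules of the two sides; in two further pairs the barrier differs though the reaction energy does not.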